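The forecaster's first thought on seeing the structures would have gone to the acetate and the hydroxyl hydrogen of the substrate. The reaction as drawn is `COc1cccc2occ(/C=C/[C@H](c3ccc(O)cc3)[OH:6])c(=O)c12.Cn1cc[n+:1]([C:4](C)=O)c1.CC(=O)[O-:3]>>COc1cccc2occ(/C=C/[C@H](c3ccc(O)cc3)[O:6][C:4](C)=O)c(=O)c12.CC(=O)[OH:3].Cn1cc[n:1]c1`. The forecaster was given the drawings, the bonds that change, the method and what was asked, but no number. The step is an acyl transfer from an acyl imidazolium ion to an alcohol, with a carboxylate taking the proton.

The forecaster reasoned that the acetate would pull H6 from O6 while O6 would attack C4 and C4-N1 would cleave. The forecaster expected one transition state for this event. The forecaster pictured a tightly bound ion pair in the gas phase. That attraction should be partly disturbed, and the acetate would have to stay placed for removing the proton. The forecaster argued that C4 should be highly electrophilic because the cationic ring would be an excellent leaving group. The forecaster thought that acetate would be a very strong base in the gas phase. Charge neutralisation should also drive the step forward. The secondary alcohol was thought to be somewhat hindered. The forecaster concluded that these points should fix a figure for the barrier.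

The forecaster expected the proton to be largely transferred at the transition state, on the mistaken premise that bare acetate should be much more basic than the alcohol would be acidic in the gas phase; even there, acetate is a weaker base than the alkoxide. The forecaster reasoned that alkoxide character at O6 would make the attack effective. H6-O3 should thus approach a normal hydroxyl bond in length. The new O6-C4 bond should be partial but well developed. The forecaster reasoned that the highly electrophilic C4 would need no close approach before the energy began to fall.

The calculation now speaks to these points. A neural network potential named OrbMol v2 gave the geometries and energies. The potential aims to copy ωB97M-V/def2-TZVPD. The electronic energies were corrected by a small network trained on similar steps at the potential's target DFT level. The scale is gas-phase electronic energy, from the minimum on the reactant side; at the start of the path the molecules form a single complex. For the height of the step, the calculation yields a barrier that comes to 4.9 kcal/mol. The blind guess of 12.0 kcal/mol for the barrier turned out 7.1 kcal/mol too high. The balance of the step is a reaction energy of -28.2 kcal/mol between the two end minima, where the products stay together as one complex. The start is one located arrangement of the partners, in one conformer, which need not be the lowest.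

The structures come next. GFN2-xTB provided the Wiberg bond orders. Two bonds break in the drawn step, C4-N1 and O6-H6. For the acetyl group on the ring nitrogen, the reactant has a C4-N1 length of 1.46 Å at the path's reactant end. The saddle point shows C4-N1 at 1.51 Å at the transition state and a C4-N1 bond order of 0.83. For the hydroxyl group of the substrate, the reactant has O6-H6 of length 1.00 Å at the path's start. The saddle point shows O6-H6 of length 1.19 Å at the saddle point and an O6-H6 bond order of 0.43.

Two bonds form in the same step, O6-C4 and H6-O3. The bond from the alcohol oxygen to the acetyl carbon appears at the transition state with an O6-C4 bond order of 0.38. The optimised structures have O6-C4 measuring 1.35 Å at the path's end and an O6-C4 distance of 1.90 Å in the transition state. The forecast of 1.85 Å for O6-C4 proved 0.05 Å too short. The bond from the moving hydrogen to the acetate oxygen appears at the saddle point with an H6-O3 bond order of 0.40. Here the optimised structures have an H6-O3 length of 0.99 Å in the path's last minimum and an H6-O3 distance of 1.23 Å in the transition state. The forecast of 1.12 Å for H6-O3 lay 0.11 Å too short. Electronic energies hold no zero-point energy, and a hydrogen moves in this step. Not drawn is a hydrogen bond at the end, from the former H6 to N1. The path ends with the imidazole off the carbon, and a shallow adduct in between cannot be ruled out at the reference level.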